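How high is the barrier of the step `C=C/C=C/[c:2]1o[cH:8][cH:5][cH:1]1.CC(=O)/[CH:4]=[CH:3]/Cl>>C=C/C=C/[C@:2]12O[C@H:8]([CH:5]=[CH:1]1)[C@@H:4](C(C)=O)[C@@H:3]2Cl`, and what number does it take in each kind of energy?

Two bonds have to be made, C2-C3 and C8-C4. In the drawn product, C3-C4 drops to a single bond, C2-C1 and C5-C8 each drop to a single bond, and C1-C5 rises to a double bond. The ring oxygen stays bonded to C2 and C8 and becomes a bridge between them, while C2 keeps its open-chain dienyl group, C3 its chlorine and C4 its acetyl group. The step drawn here, read from left to right, is a Diels-Alder reaction. At the transition state the reacting atoms form a ring of six atoms, and the shape is exo with acetyl as the reference group.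

How high does this saddle point stand, and how far does its number move from one kind of energy to the next? Where does the step end?

For the answer, unless something else is named, an energy here is an electronic energy at ωB97M-V/def2-TZVP on geometries from B3LYP-D3(BJ)/def2-SVP in the gas phase and a barrier is counted from the separated molecules. The starting figure for this saddle point is a barrier of 20.1 kcal/mol at ωB97M-V/def2-TZVP//B3LYP-D3(BJ)/def2-SVP in the gas phase, in electronic energy, above the separated molecules. With the zero-point energy included, the calculation arrives at a barrier of 21.0 kcal/mol at ωB97M-V/def2-TZVP//B3LYP-D3(BJ)/def2-SVP in the gas phase, in electronic energy with zero-point energy, above the separated molecules. Going from electronic energy to electronic energy with zero-point energy at B3LYP-D3(BJ)/def2-SVP in the gas phase moves the barrier, counted from the separated molecules, by 0.9 kcal/mol: the two values count as about the same.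

The enthalpy of activation is the difference in enthalpy between the saddle point and the separated molecules. For this step it comes to a barrier of 20.5 kcal/mol at ωB97M-V/def2-TZVP//B3LYP-D3(BJ)/def2-SVP in the gas phase, in enthalpy, above the separated molecules. Going from electronic energy to enthalpy at B3LYP-D3(BJ)/def2-SVP in the gas phase moves the barrier, counted from the separated molecules, by 0.4 kcal/mol: the two values count as about the same.

Free energy is the next kind on the way, and here the step has a barrier of 34.3 kcal/mol at ωB97M-V/def2-TZVP//B3LYP-D3(BJ)/def2-SVP in the gas phase, in free energy (harmonic, 1 atm), above the separated molecules. Going from electronic energy to free energy (harmonic, 1 atm) at B3LYP-D3(BJ)/def2-SVP in the gas phase raises the barrier, counted from the separated molecules, by 14.2 kcal/mol. The low modes are the next setting, and their treatment after Grimme leads to a barrier of 35.3 kcal/mol at ωB97M-V/def2-TZVP//B3LYP-D3(BJ)/def2-SVP in the gas phase, in free energy (low modes after Grimme, 1 atm), above the separated molecules. The standard state is the last setting. The harmonic treatment now stands at a barrier of 32.4 kcal/mol at ωB97M-V/def2-TZVP//B3LYP-D3(BJ)/def2-SVP in the gas phase, in free energy (harmonic, 1 M), above the separated molecules. The treatment after Grimme stands at a barrier of 33.4 kcal/mol at ωB97M-V/def2-TZVP//B3LYP-D3(BJ)/def2-SVP in the gas phase, in free energy (low modes after Grimme, 1 M), above the separated molecules.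

The step has a -3.3 kcal/mol reaction energy at ωB97M-V/def2-TZVP//B3LYP-D3(BJ)/def2-SVP in the gas phase, in electronic energy, between the minima at the two ends of the path. The path also shows a 6.3 kcal/mol reaction energy at B3LYP-D3(BJ)/def2-SVP in the gas phase, in electronic energy, between the minima at the two ends of the path.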